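In `C/[CH:9]=[CH:4]/[CH:3]=[CH:1]\[C:7](C(=O)C(F)(F)F)=[C:8]=[O:10]>>C[C@H:9]1[CH:4]=[CH:3][CH:1]=[C:7](C(=O)C(F)(F)F)[C:8]1=[O:10]`, the trifluoroacetyl group sits on C7, next to the ketene carbon C8, which is doubly bonded to both C7 and O10, while C9, at the far end of the chain, bears a methyl group and one hydrogen. As drawn, from left to right, this step is a six-electron ring closure of a dienylketene to a cyclohexa-2,4-dienone. The reactant `C/[CH:9]=[CH:4]/[CH:3]=[CH:1]\[C:7](=[C:8]=[O:10])C(=O)C(F)(F)F` is an open chain in which C9 is double-bonded to C4, C4 is single-bonded to C3, C3 is double-bonded to C1, and C1 is single-bonded to C7; C4, C3 and C1 each bear one hydrogen. The drawing places C4 and C7 cis across C1-C3. The new bond is C8-C9, which joins the two ends of this chain. C4-C9 drops to a single bond, C3-C4 rises to a double bond, and C1-C3 drops to a single bond. C7-C1 rises to a double bond, and C8-C7 drops to a single bond. The product `C[C@H:9]1[CH:4]=[CH:3][CH:1]=[C:7](C(=O)C(F)(F)F)[C:8]1=[O:10]` contains a new six-membered carbocycle, in which C9 is a stereocentre bearing the methyl group and one hydrogen, and C8 is a ring ketone carbon bonded to C9. Barriers from the reactant at its lowest located minimum, in electronic energy, in the gas phase, on geometries optimised at B3LYP-D3(BJ)/def2-SVP. This step's barrier is 9.1 kcal/mol at B3LYP-D3(BJ)/def2-SVP and 11.3 kcal/mol at B3LYP-D3(BJ)/def2-TZVP: it moves by +2.2 kcal/mol. The 127 steps of its class computed alike show +1.3 kcal/mol in the median for that change, eight of ten between +0.9 kcal/mol and +1.9 kcal/mol: this step lies over the upper end of that span. For a next step computed alike expect the barrier at B3LYP-D3(BJ)/def2-TZVP within 0.6 kcal/mol of its barrier at B3LYP-D3(BJ)/def2-SVP plus the class's median: it held in eight of ten or more of these steps. Before anything is added, this step's two barriers stand 2.2 kcal/mol apart; the sum with the median is 10.4 kcal/mol, 0.9 kcal/mol the distance left: outside the allowance. This step belongs to the 127 steps counted.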